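The anion `[O:8]=[C:1]([N-:3][Br:9])[C:5]1(c2cccc(F)c2)CC1` is built on a three-membered carbon ring, and one ring carbon bears both a fluorophenyl group and a carbonyl group. That ring carbon is C5; the carbonyl carbon attached to it is C1, which is double-bonded to O8. Next to C1 stands N3, which carries the formal negative charge and the bromine atom Br9. The step to follow is `Fc1cccc([C:5]2([C:1](=[O:8])[N-:3][Br:9])CC2)c1>>Fc1cccc([C:5]2([N:3]=[C:1]=[O:8])CC2)c1.[Br-:9]`. As drawn, from left to right, this step is a Hofmann rearrangement of an N-haloamide anion to an isocyanate and a halide ion.

The drawn structures fix the bond changes: C5-N3 forms, while C5-C1 and N3-Br9 break. C1-N3 rises to a double bond. The fluorophenyl group stays on C5, and the ring stays closed. Two questions are open. Does C5 move onto N3 only once Br9 has gone, or do the three bonds change in a single passage? And which of them has travelled furthest at the highest point?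

The calculation locates a saddle point with a single imaginary frequency of 436i cm-1, and the path runs in one stage. This structure has 2.04 Å for C5-N3 and 1.69 Å for C5-C1 and 2.56 Å for N3-Br9 at the transition state. The two breaking bonds start from C5-C1 at 1.54 Å at the reactant end of the path and N3-Br9 at 1.96 Å, and the new bond ends as C5-N3 at 1.43 Å at the product end of the path.

To compare the bonds on one scale, note that charges are IAO charges and bond orders are Wiberg bond orders in the IAO basis, at B3LYP-D3(BJ)/ma-def2-SVP (with p functions on hydrogen). N3-Br9 has covered 65% of the way to its product bond order at the transition state, whereas C5-C1 has covered 35% of the way to its product bond order and C5-N3 has covered 27% of the way to its product bond order. As for the sequence, along the path C5-N3 lags behind N3-Br9. Around the carbonyl carbon, the saddle point has C1-N3 with a bond order of 1.71 at the transition state and O8-C1 with a bond order of 1.59.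

How much negative charge has reached the bromine at this stage? The reactant has Br9 with a charge of -0.11 e at the reactant end of the path, against Br9 with a charge of -0.71 e at the transition state. For the nitrogen, the pair is N3 with a charge of -0.57 e at the reactant end of the path and N3 with a charge of -0.35 e at the transition state.

Where does the saddle point lie between the two ends? The saddle point is central, and the three forming and breaking bonds have made 42% of their change in bond order on average at the transition state. The three bonds also carry a synchronicity of 0.73 at the transition state.

How high is the climb to this structure, and where does the step end? Unless something else is named, barriers are counted from the minimum at the reactant end of the path and given in electronic energy, in a conductor-like polarizable continuum model of water, at ωB97M-V/def2-TZVP//B3LYP-D3(BJ)/ma-def2-SVP (with p functions on hydrogen); the geometries were optimised in that medium too. The calculation gives an 18.2 kcal/mol barrier at ωB97M-V/def2-TZVP//B3LYP-D3(BJ)/ma-def2-SVP (with p functions on hydrogen) in a conductor-like polarizable continuum model of water, in electronic energy, above the minimum at the reactant end of the path. The step closes with a -39.3 kcal/mol reaction energy at ωB97M-V/def2-TZVP//B3LYP-D3(BJ)/ma-def2-SVP (with p functions on hydrogen) in a conductor-like polarizable continuum model of water, in electronic energy, between the minima at the two ends of the path.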